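`CS[C:6](=[S:2])[O:1][c:8]1ccccc1-c1ccc(Br)cc1>>CS[C:6]([S:2][c:8]1ccccc1-c1ccc(Br)cc1)=[O:1]`

`CS[C:6](=[S:2])[O:1][c:8]1ccccc1C#N>>CS[C:6]([S:2][c:8]1ccccc1C#N)=[O:1]`

Read from left to right, both reactions drawn here are of one class: each is a 1,3 shift of an aryl group from oxygen to sulfur in O-aryl thiono compounds.

One change separates the two structures: the group on the ring carbon next to C8. In the 4-bromophenyl member that group is a 4-bromophenyl ring, a second benzene ring joined by a single carbon-carbon bond, with bromine para to that link. In the cyano member it is a cyano group, a carbon triple-bonded to nitrogen and attached through that carbon. Note the position: the group stands on none of the reacting atoms but one atom along from C8, so it is ortho to O1 on the ring.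

The rest of each reactant is common to both. C6 is a thiocarbonyl carbon: it holds S2 by a double bond, O1 by a single bond, and a methylthio group. O1 bridges C6 and the ring carbon C8.

Bonds, for both reactions: C8-S2 forms and C8-O1 breaks. In the same step, C6-S2 drops to a single bond and O1-C6 rises to a double bond. The methylthio group stays on C6.

Products: C6 is now a carbonyl carbon, double-bonded to O1 and single-bonded to two sulfurs, the methylthio sulfur and S2. S2 links C6 to C8, and the ring keeps its 4-bromophenyl or cyano group on the carbon next to C8.

The barriers are given at B3LYP-D3(BJ)/def2-SVP, in the gas phase, all of them; gaps of 1.0 kcal/mol or less are left uncalled; both members' barriers are counted from the reactant at its lowest located minimum; the geometries come from B3LYP-D3(BJ)/def2-SVP for both kinds of energy, the harmonic frequencies from the same level; the free energies are for 298.15 K, each molecule taken as an ideal gas at 1 atm.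

For the 4-bromophenyl member the barrier in electronic energy is 40.8 kcal/mol, for the cyano member it is 38.9 kcal/mol: the cyano member has the lower barrier, by 1.9 kcal/mol.

In free energy, the 4-bromophenyl member has a barrier of 39.4 kcal/mol and the cyano member one of 37.7 kcal/mol; between the two lies a gap of 1.7 kcal/mol, the cyano member being the lower.

The barriers move by -1.4 kcal/mol for the 4-bromophenyl member and by -1.2 kcal/mol for the cyano member between electronic energy and free energy; the gap between the two, counted as the cyano member's barrier less the 4-bromophenyl member's, changes from -1.9 kcal/mol to -1.7 kcal/mol, by 0.2 kcal/mol.

With 177 pairs of 162 reactions of this class counted, a barrier's move has a median size of 1.4 kcal/mol, a gap's move one of 0.3 kcal/mol, and eight of ten gaps move by no more than 0.6 kcal/mol; where the gap is called in electronic energy, in 48 pairs, the order holds in free energy in 34, turns in none and is too close to call in 14; the class's count takes in this pair too.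

When a further pair of the class is taken up, the gap in free energy is usually found within 0.6 kcal/mol of the gap in electronic energy; the barriers themselves move at least twice as far: 1.4 kcal/mol in the median against 0.3 kcal/mol; none of these numbers says how accurate the harmonic treatment is.

This pair's gap moves by 0.2 kcal/mol, within the allowance of 0.6 kcal/mol; and the order stands: the lower barrier is the cyano member's in electronic energy and in free energy.

How often such an estimate holds was counted on some computed cases of the class; for further cases it may hold less often.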